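`COc1ccc([C:7]2=[CH:2][CH2:6][O:4][C:8](=O)[C@@H:5]2C)cc1`

The six-membered lactone ring of the reactant carries a methoxyphenyl group on C7 and a methyl group on C5. C5 also bonds to the carbonyl carbon C8, C7 is doubly bonded to C2, and the methylene carbon C6 bonds to the ring oxygen O4. The reaction as drawn is `COc1ccc([C:7]2=[CH:2][CH2:6][O:4][C:8](=O)[C@@H:5]2C)cc1>>COc1ccc(/[C:7]([CH:2]=[CH2:6])=[CH:5]/C)cc1.O=[C:8]=[O:4]`. The step drawn here, read from left to right, is a retro-hetero-Diels-Alder loss of carbon dioxide from a 3,6-dihydro-2-pyranone to a diene. The bonds C5-C8 and C6-O4 break, and O4-C8 rises to a double bond in carbon dioxide. C5-C7 and C2-C6 rise to double bonds, while C7-C2 drops to a single bond.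

From the structures alone, the forecaster pictured a concerted break of both sigma bonds. It reasoned that no strong polarization was available to make the path stepwise or zwitterionic. The forecaster judged that the remote methoxy group would lower the barrier only mildly. For the energy balance, the forecaster reasoned that the two lost sigma bonds would be repaid by a very strong carbon-oxygen pi bond and a conjugated carbon-carbon pi bond. It concluded that the step should be close to thermoneutral and slightly downhill.

What follows is electronic energy at ωB97M-V/def2-TZVP on geometries from B3LYP-D3(BJ)/def2-SVP in the gas phase wherever nothing else is named, with each barrier counted from the reactant at its lowest located minimum. For the saddle point of this step, the calculation gives a barrier in electronic energy above the reactant at its lowest located minimum at ωB97M-V/def2-TZVP//B3LYP-D3(BJ)/def2-SVP in the gas phase that comes to 46.5 kcal/mol. The blind forecast of 37.0 kcal/mol for the barrier in electronic energy above the reactant at its lowest located minimum at ωB97M-V/def2-TZVP//B3LYP-D3(BJ)/def2-SVP in the gas phase was 9.5 kcal/mol too low.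

The zero-point correction leads to a barrier in electronic energy with zero-point energy above the reactant at its lowest located minimum at ωB97M-V/def2-TZVP//B3LYP-D3(BJ)/def2-SVP in the gas phase that comes to 44.3 kcal/mol. The enthalpy of activation is the difference in enthalpy between the saddle point and the reactant. The next kind of energy yields a barrier in enthalpy above the reactant at its lowest located minimum at ωB97M-V/def2-TZVP//B3LYP-D3(BJ)/def2-SVP in the gas phase that comes to 44.3 kcal/mol. The harmonic treatment of the vibrations gives a barrier in free energy (harmonic, 1 atm) above the reactant at its lowest located minimum at ωB97M-V/def2-TZVP//B3LYP-D3(BJ)/def2-SVP in the gas phase that comes to 45.0 kcal/mol. Treating the low modes separately gives a barrier in free energy (low modes after Grimme, 1 atm) above the reactant at its lowest located minimum at ωB97M-V/def2-TZVP//B3LYP-D3(BJ)/def2-SVP in the gas phase that comes to 44.5 kcal/mol. The change of standard state brings a barrier in free energy (harmonic, 1 M) above the reactant at its lowest located minimum at ωB97M-V/def2-TZVP//B3LYP-D3(BJ)/def2-SVP in the gas phase that comes to 45.0 kcal/mol, and with the low modes treated separately, a barrier in free energy (low modes after Grimme, 1 M) above the reactant at its lowest located minimum at ωB97M-V/def2-TZVP//B3LYP-D3(BJ)/def2-SVP in the gas phase that comes to 44.5 kcal/mol.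

Turning to the level of theory, keeping the structures of the saddle point and of the minima on both sides as B3LYP-D3(BJ)/def2-SVP gave them, the barrier in electronic energy above the reactant at its lowest located minimum in the gas phase is 41.0 kcal/mol at B3LYP-D3(BJ)/def2-SVP, 47.0 kcal/mol at M06-2X/6-311+G(d,p), 49.7 kcal/mol at M06-2X/6-31G(d), 48.1 kcal/mol at M06-2X/def2-TZVP and 46.5 kcal/mol at ωB97M-V/def2-TZVP. Going from B3LYP-D3(BJ)/def2-SVP to M06-2X/6-311+G(d,p)//B3LYP-D3(BJ)/def2-SVP, in electronic energy in the gas phase, raises the barrier, counted from the reactant at its lowest located minimum, by 6.0 kcal/mol, and going from B3LYP-D3(BJ)/def2-SVP to M06-2X/6-31G(d)//B3LYP-D3(BJ)/def2-SVP, in electronic energy in the gas phase, raises the barrier, counted from the reactant at its lowest located minimum, by 8.7 kcal/mol. Going from B3LYP-D3(BJ)/def2-SVP to M06-2X/def2-TZVP//B3LYP-D3(BJ)/def2-SVP, in electronic energy in the gas phase, raises the barrier, counted from the reactant at its lowest located minimum, by 7.0 kcal/mol.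

The solvent shifts come last. Going from the gas phase to a conductor-like polarizable continuum model of acetonitrile at B3LYP-D3(BJ)/def2-SVP, in electronic energy, lowers the barrier, counted from the reactant at its lowest located minimum, by 3.3 kcal/mol, and going from the gas phase to the SMD (solvation model based on density) continuum model of acetonitrile at B3LYP-D3(BJ)/def2-SVP, in electronic energy, lowers the barrier, counted from the reactant at its lowest located minimum, by 2.2 kcal/mol. Going from the gas phase to a conductor-like polarizable continuum model of toluene at B3LYP-D3(BJ)/def2-SVP, in electronic energy, lowers the barrier, counted from the reactant at its lowest located minimum, by 1.6 kcal/mol, and going from the gas phase to the SMD (solvation model based on density) continuum model of toluene at B3LYP-D3(BJ)/def2-SVP, in electronic energy, moves the barrier, counted from the reactant at its lowest located minimum, by 0.9 kcal/mol, which counts as about the same.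

The path ends with the diene and carbon dioxide. The step has a -0.1 kcal/mol reaction energy in electronic energy between the minima at the two ends of the path at ωB97M-V/def2-TZVP//B3LYP-D3(BJ)/def2-SVP in the gas phase. The geometry's own level gives a -0.7 kcal/mol reaction energy in electronic energy between the minima at the two ends of the path at B3LYP-D3(BJ)/def2-SVP in the gas phase. The separated products show a 2.8 kcal/mol reaction energy in electronic energy between the separate, relaxed molecules of the two sides at ωB97M-V/def2-TZVP//B3LYP-D3(BJ)/def2-SVP in the gas phase. The blind forecast of -3.0 kcal/mol for the reaction energy in electronic energy between the separate, relaxed molecules of the two sides at ωB97M-V/def2-TZVP//B3LYP-D3(BJ)/def2-SVP in the gas phase was 5.8 kcal/mol too low.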